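A: How high is the barrier for this nickel step?

B: Take the drawing first. `[Ni:6]([CH2:1][CH2:4]c1c(c(ccc1)Cl)-c1c(nc2nc(ncc2c1)CO)N)([Br:2])<-[P:5](C(C)(C)C)(C(C)(C)C)C>>[NiH:6]<-1(<-[CH2:1]=[CH:4]1c1cccc(Cl)c1-c1c(N)nc2c(cnc(n2)CO)c1)([Br:2])<-[P:5](C(C)(C)C)(C)C(C)(C)C`

A: What sits on the metal?

B: In the starting complex Ni6 holds di-tert-butylmethylphosphine and bromide. C1 is bonded to Ni6 and to C4. C4 carries an aryl ring with a chlorine, and that ring is bonded to a fused pair of six-membered rings, which hold nitrogen atoms and bear an amino group and a hydroxymethyl group.

A: What kind of step is this?

B: The step is the loss of a beta hydrogen from a nickel alkyl to the metal.

A: Which bonds take part?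

B: In the drawing Ni6-H4 forms while C4-H4 breaks; C4 joins Ni6 as part of the bound alkene.

A: Does the drawing leave anything out?

B: It is not drawn, but at the start H4 and C4 are already held by Ni6, an agostic contact.

A: And the method?

B: Both geometries and energies were produced by OrbMol v2 (a neural network potential). The complex was taken as a singlet throughout.

A: What did the forecast say?

B: The forecaster was given the drawing, the kind of step, the method and a note on the starting form, but no number. The forecaster read the start as a neutral nickel alkyl in which the stretched C4-H4 bond had already paid for much of the approach, leaving a short slide of H4 onto the metal within a compact four-membered ring, and it judged that a low climb. It reasoned that the weak alkene donor ended up opposite the phosphine, easing the tension between the strong alkyl and phosphine donors, while the hydride landed opposite bromide, a weak partner that tolerated it well, and it took this as help for the saddle point too. It noted that C4 was benzylic, which made its hydrogen somewhat easier to release and let the new alkene conjugate with the aryl ring, though it thought the neighbouring biaryl bulk twisted that ring and limited the gain. It also saw the tert-butyl groups crowding the product slightly. It weighed the carbon-hydrogen and nickel-carbon bonds given up against the nickel-hydrogen and alkene bonds gained, added a small cost for the lost agostic contact, and concluded that the end lay mildly uphill, with a late saddle point only a little above it. It pictured Ni6-H4 at that saddle point as almost formed, slightly longer than the finished bond.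

A: What did the calculation give?

B: OrbMol v2 was fitted to ωB97M-V/def2-TZVPD, and a small network trained at that level on like steps corrected its electronic energies. Zero-point energy is left out of the electronic energies, while a hydrogen moves in this step. Barriers count from the starting form, in gas-phase electronic energy. The path crosses a 3.3 kcal/mol barrier. The path was traced from one initial conformer. On the barrier the forecaster gave 6.5 kcal/mol, which is 3.2 kcal/mol too high. The second minimum sits 1.6 kcal/mol above the first. On the end minus the start the forecaster named 3.0 kcal/mol, which is 1.4 kcal/mol too high.

A: Is the way back a real barrier?

B: One barrier of the step, forward or back, lies near the method's error. The reverse barrier stays below one kcal/mol once zero-point energy is added.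

A: How do the atoms move along the path?

B: At the outset C4-H4 reads 1.22 Å. Ni6-C4 is 2.11 Å at the outset. At the outset Ni6-H4 is 1.61 Å, at the top 1.44 Å, at the finish 1.44 Å. For Ni6-H4 at the saddle the guess stood at 1.47 Å, 0.03 Å too long. No length is given for C4-H4 in the transition structure, where the method is less sure.

A: And the carbon chain and the other ligands?

B: At the outset Ni6-C1 is 1.88 Å, at the top 2.01 Å. C1-C4 runs from 1.48 Å at the outset to 1.39 Å at the top and to 1.36 Å at the finish. Ni6-P5 passes from 2.26 Å through 2.19 Å at the top to 2.15 Å. Ni6-Br2 is 2.29 Å at the outset, 2.34 Å at the top and 2.38 Å at the finish.

A: Were other arrangements around the metal tried, or other steps of the cycle?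

B: At the start C1 stands across Ni6 from P5, at the end the former H4 from Br2, and no rearranged form was computed. The other steps of the cycle were not calculated.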